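`[CH:6]#[N+:1][NH-:8].FC(F)(F)[C:2]#[N:9]`

The ring in which the bonds change is made of five atoms, N8, N1, C6, N9 and C2, and they come from two molecules: `[CH:6]#[N+:1][NH-:8].FC(F)(F)[C:2]#[N:9]>>FC(F)(F)[c:2]1[nH:8][n:1][cH:6][n:9]1`. The step drawn here, read from left to right, is a 1,3-dipolar cycloaddition of a nitrile imine to a cyano group. The nitrile imine `[CH:6]#[N+:1][NH-:8]` supplies the chain of C6, N1 and N8. C6 carries one hydrogen and is joined to N1 by a triple bond; N1 bears a formal positive charge, and N8, which carries one hydrogen, bears a formal negative charge. The second molecule, `FC(F)(F)[C:2]#[N:9]`, supplies C2 and N9, joined by a triple bond, and C2 carries the trifluoromethyl group. The product `FC(F)(F)[c:2]1[nH:8][n:1][cH:6][n:9]1` is a single neutral triazole with that group on C2. Two bonds form: C6-N9 joins the carbon end of the nitrile imine to the nitrogen of the cyano group, and N8-C2 joins the nitrogen end to the carbon of the cyano group. No pair of bonded atoms comes apart: C6-N1 and N9-C2, triple bonds on the reactant side, are ring bonds on the product side, and the formal charges on N1 and N8 are gone from the drawing. The class is one in which two molecules become one; geometries, harmonic frequencies and energies are all computed at B3LYP-D3(BJ)/def2-SVP in the gas phase; each reaction energy is the difference between the separate, relaxed molecules of the two sides: what the product side has, less what the reactant side has. For this step the calculation gives a reaction energy of -90.4 kcal/mol in electronic energy and of -83.8 kcal/mol with zero-point energy: its correction is +6.6 kcal/mol. The correction is a change in zero-point energy, the energy that every vibration keeps even at absolute zero: two molecules end as one, so free motion has turned into further vibrations, and the product side holds more zero-point energy. Whatever the class, over 22,029 computed steps in which two molecules become one, the largest with 28 non-hydrogen atoms, the median of the corrections is +4.5 kcal/mol and four in five fall between +3.4 kcal/mol and +5.6 kcal/mol; where no class is known, add 4.5 kcal/mol to the electronic reaction energy and keep a margin of 1.1 kcal/mol. That count is mostly of cycloadditions, though, and a whole class of any kind can lie outside its margin. +5.4 kcal/mol is the median correction of 63 counted steps of this one class; four in five of them lie from +5.0 kcal/mol to +6.5 kcal/mol; this step lies over that range. With the class known, add 5.4 kcal/mol to a further step's electronic reaction energy to get the one with zero-point energy, with a margin of 1.1 kcal/mol, that range's farthest reach from its median; a margin here is on the correction alone, not on the reaction energy's own accuracy. For this step the count of molecules alone leads to -85.9 kcal/mol, the calculation to -83.8 kcal/mol: a gap of 2.1 kcal/mol, outside the count's margin of 1.1 kcal/mol. With the class's median instead, -90.4 kcal/mol plus 5.4 kcal/mol makes -85.0 kcal/mol, 1.2 kcal/mol away from the computed -83.8 kcal/mol, outside the class's margin of 1.1 kcal/mol; the nearer estimate is the class's.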